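Which bonds does the step `C/[CH:1]=[C:8](\C(F)(F)F)[O:5][B:4](C)C.C[CH:2]=[O:3]>>C[C@@H:1]([C:8](C(F)(F)F)=[O:5])[C@H:2](C)[O:3][B:4](C)C` make and break, and what does the calculation give for its two sides?

On the left, the enolate `C/[CH:1]=[C:8](\C(F)(F)F)[O:5][B:4](C)C` has a trifluoromethyl group on C8, a methyl group on C1 and two methyl groups on B4, and the aldehyde `C[CH:2]=[O:3]` has a methyl group on C2. On the right stands one molecule, `C[C@@H:1]([C:8](C(F)(F)F)=[O:5])[C@H:2](C)[O:3][B:4](C)C`, a trifluoromethyl ketone that carries boron with its two methyl groups on O3.

As drawn, from left to right, this step is an aldol addition of a boron enolate to an aldehyde over a ring of six in which boron passes from the enolate's oxygen to the aldehyde's.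

Two bonds are new on the product side. C1-C2 joins the enolate's carbon C1 to the aldehyde's carbon C2, and B4-O3 puts boron on the aldehyde's oxygen. One bond is gone: O5-B4, the link between boron and the enolate's oxygen. C8-O5 rises to a double bond and is the ketone's carbonyl group on the right. C1-C8 drops to a single bond, and O3-C2 drops to a single bond as well. The enolate's double bond is drawn with a set geometry: the methyl group on C1 and O5 stand on opposite sides of it. In the product, C1 and C2 are neighbouring stereocentres, each drawn with a set configuration.

The level is B3LYP-D3(BJ)/def2-SVP in the gas phase, for geometries and harmonic frequencies too; in this class two molecules become one; the two reaction energies told here are taken between the separate, relaxed molecules of the two sides, as the product side's energy less the reactant side's; 298.15 K, every species an ideal gas at 1 atm; the entropy term means minus the temperature times the entropy of the product side less that of the reactant side, so lost entropy shows as a plus.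

In electronic energy the reaction energy is -24.8 kcal/mol, in free energy -9.0 kcal/mol: this step's correction comes to +15.8 kcal/mol.

By itself the entropy term is +12.4 kcal/mol: of two molecules' translation and rotation only one molecule's is left in the product; zero-point energy and thermal enthalpy make up the other +3.4 kcal/mol of the correction.

Taking every class together, over 30,148 computed steps in which two molecules become one, none larger than 28 non-hydrogen atoms, the median correction is +18.1 kcal/mol, four in five from +16.0 kcal/mol to +19.8 kcal/mol; for a step whose class is not counted, that gives the rule by the count of molecules: electronic reaction energy plus 18.1 kcal/mol, margin 2.1 kcal/mol. The margin is too narrow for some kinds of joining, though, whose correction is only about 15 kcal/mol.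

Taken by itself, this class has 70 counted steps with a median correction of +16.3 kcal/mol, and +15.0 kcal/mol to +16.9 kcal/mol holds four in five; this step lies inside that range.

The class's rule gives a further step's reaction energy in free energy as its electronic reaction energy plus 16.3 kcal/mol, and its margin is 1.3 kcal/mol, that range's farthest reach from its median, which covers at least four in five of the counted steps; it is the correction's spread that the margin measures: how accurate the reaction energy is at this level is another matter.

On this step, by the count of molecules alone, -24.8 kcal/mol plus 18.1 kcal/mol gives -6.7 kcal/mol, which lies 2.3 kcal/mol from the computed -9.0 kcal/mol: outside the count's margin of 2.1 kcal/mol.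

The class's rule on this step: -24.8 kcal/mol plus 16.3 kcal/mol gives -8.5 kcal/mol, which lies 0.5 kcal/mol from the computed -9.0 kcal/mol, inside the class's margin of 1.3 kcal/mol; of the two the class's rule lands nearer.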